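In `F[B-:4](F)([CH2:6][CH:5]=[CH2:9])[N+:8](Cc1ccco1)=[CH2:1]>>F[B:4](F)[N:8](Cc1ccco1)[CH2:1][CH2:9][CH:5]=[CH2:6]`, the reactant has boron and nitrogen directly bonded. B4 carries two fluorines, an allyl group attached through its methylene end C6, and a formal negative charge. Its neighbour N8 carries a formal positive charge, a furylmethyl group and a double bond to the methylene carbon C1. The step drawn here, read from left to right, is a transfer of the allyl group from boron to the imine carbon within the adduct of an allylborane with an imine, over a ring of six, giving an aminoborane. The allyl chain runs from C6 through C5 to the terminal carbon C9, and its double bond is drawn between C5 and C9. Along the step, C9-C1 forms and C6-B4 breaks. N8-C1 drops to a single bond, C9-C5 drops to a single bond, and C5-C6 rises to a double bond. At the saddle point the reacting atoms form a ring of six atoms, in a chair. New in the product `[CH2:6]=[CH:5][CH2:9][CH2:1][N:8](Cc1ccco1)[B:4](F)F` is a butenyl chain on N8, attached through C1, with C6 as a terminal methylene carbon. B4 now bears the two fluorines and N8, and the formal charges are gone. The geometries come from B3LYP-D3(BJ)/def2-SVP; the barriers, electronic energies in the gas phase, count from the reactant at its lowest located minimum. -1.3 kcal/mol: by so much this step's barrier moves from B3LYP/def2-SVP, 6.3 kcal/mol, to B3LYP-D3(BJ)/def2-SVP, 5.0 kcal/mol. Of its class 192 steps are computed alike: for them that move has a median of -1.5 kcal/mol, and eight of ten lie between -2.7 kcal/mol and -0.6 kcal/mol: this step lies inside that span. For a next step of this class computed alike, add the class's median to its barrier at B3LYP/def2-SVP and allow 1.2 kcal/mol either way for the barrier at B3LYP-D3(BJ)/def2-SVP: among the steps counted the allowance covered eight of ten or more. With nothing added this step's barriers at B3LYP/def2-SVP and at B3LYP-D3(BJ)/def2-SVP lie 1.3 kcal/mol apart; after the median is added the sum, 4.8 kcal/mol, stands 0.2 kcal/mol away, within the allowance. This step belongs to the 192 steps counted.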